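`C[SiH:1](C)[O:2]/[CH:4]=[CH:8]\[CH:3]=[N:6]\c1ccc(Br)cc1`

The bonds to be made and broken are, respectively, N6-Si1 and O2-Si1, in the reaction `C[SiH:1](C)[O:2]/[CH:4]=[CH:8]\[CH:3]=[N:6]\c1ccc(Br)cc1>>C[SiH:1](C)[N:6](c1ccc(Br)cc1)/[CH:3]=[CH:8]\[CH:4]=[O:2]`. The step drawn here, read from left to right, is a 1,5-shift of a silyl group from oxygen to nitrogen. The reactant, `C[SiH:1](C)[O:2]/[CH:4]=[CH:8]\[CH:3]=[N:6]\c1ccc(Br)cc1`, is an imine with a silyl ether oxygen at the far end of its carbon chain. Its reacting framework is a chain of five atoms, O2, C4, C8, C3 and N6, and the silyl group stands on the O2 end. Along that chain the drawing places double bonds at C8-C4 and N6-C3, and single bonds at C4-O2 and C3-C8. The double bond C8-C4 is drawn cis, with O2 and C3 on one side of it. Across N6-C3, C8 and the aryl ring are drawn trans. The product, `C[SiH:1](C)[N:6](/[CH:3]=[CH:8]\[CH:4]=[O:2])c1ccc(Br)cc1`, is an isomer of the reactant: an aldehyde at C4, with an enamine nitrogen at the other end of the chain. C4-O2 rises to a double bond, and C3-C8 rises to a double bond. C8-C4 drops to a single bond, and N6-C3 drops to a single bond. The new double bond C3-C8 is again drawn cis, now with N6 and C4 on one side of it. The silicon atom Si1 bears two methyl groups and one hydrogen. N6 bears a para-bromophenyl ring, and in the product it has three substituents and no double bond.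

In this class one molecule becomes another; the geometries, the harmonic frequencies and the energies all come from one level, B3LYP-D3(BJ)/def2-SVP in the gas phase; for both reaction energies the reactant side's energy is taken off the product side's: a difference between the reactant and the product, each at its lowest located minimum; 298.15 K, every species an ideal gas at 1 atm. The electronic reaction energy of this step, 2.3 kcal/mol, becomes 3.2 kcal/mol in free energy: the correction amounts to +0.9 kcal/mol. The number of molecules stays the same, so translation and nearly all rotation carry over: the entropy term alone comes to +0.7 kcal/mol; the remaining +0.2 kcal/mol of the correction comes from zero-point energy and thermal enthalpy. Over all 14,077 computed steps in which one molecule becomes another, whatever their class, none larger than 26 non-hydrogen atoms, 0.0 kcal/mol is the median correction, and from -1.7 kcal/mol to +2.8 kcal/mol lie four in five; where no class is known, nothing is added to the electronic reaction energy; keep a margin of 2.8 kcal/mol. Among 66 counted steps of this class the median correction is +1.4 kcal/mol; +0.3 kcal/mol to +2.5 kcal/mol holds four in five; this step's own correction lies inside that range. Knowing the class sharpens the estimate: add 1.4 kcal/mol to the electronic reaction energy of a further step to reach the one in free energy, margin 1.1 kcal/mol, as far as that range reaches from the median; both margins are on the correction between the two kinds of energy, neither on the level's own error. On this step the coarser rule adds nothing: 2.3 kcal/mol against 3.2 kcal/mol computed, 0.9 kcal/mol apart, inside the coarser rule's margin of 2.8 kcal/mol. By the class's median, 2.3 kcal/mol plus 1.4 kcal/mol, the estimate for this step is 3.7 kcal/mol: a gap of 0.5 kcal/mol to the computed 3.2 kcal/mol, inside the class's margin of 1.1 kcal/mol; on this step the class's rule is the closer of the two.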